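Start with what you can see on the ring. A fluorophenyl group sits on the ring carbon next to sulfur, and on the other side of sulfur stands a saturated methylene carbon. Here is the reaction as drawn: `Fc1ccccc1[C:7]1=[CH:5][CH:9]=[CH:2][CH2:8][S:4]1>>Fc1ccccc1[C:7](/[CH:5]=[CH:9]\[CH:2]=[CH2:8])=[S:4]`. The reactant is a six-membered ring with one sulfur in it and two carbon-carbon double bonds. Now put the labels on: the fluorophenyl group is on C7, which is bonded to S4 and C5, and the methylene is C8, which is bonded to S4 and C2. The step drawn here, read from left to right, is a six-electron ring opening of a 2H-thiopyran, in which the bond from sulfur to the saturated ring carbon breaks, to an open-chain thiocarbonyl compound with a cis middle double bond.

What must change? S4-C8 breaks. Compare the two sides and you see the double bonds move along the chain: C7-S4 rises to a double bond, C5-C7 drops to a single bond, C9-C5 rises to a double bond, C2-C9 drops to a single bond, and C8-C2 rises to a double bond.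

What would you predict from the drawing alone? The forecaster reasoned that no intermediate was possible here, so that the path should run in one stage. It reasoned that the electrons of the breaking sigma bond should feed into the pi system in one motion. The forecaster judged the new carbon-sulfur pi bond to be weak, and it concluded that the open form should lie above the ring in energy. The forecaster argued that such an endothermic step should have a late transition state. The forecaster thought a weak S4-C8 sigma bond would keep the cost down, and it reasoned that the endothermicity would add to the cost. It guessed a figure for the barrier from these two pulls.

Now walk the path with the calculation. Here the level is B3LYP-D3(BJ)/def2-SVP in the gas phase, energies are told in electronic energy and a barrier is measured from the minimum at the reactant end of the path, save where something else is named. One more convention: by bond order is meant the Wiberg bond order in the IAO basis, by charge the IAO charge.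

Keep your eye on S4-C8: 26% of the way along the stretch of the path in which the bonds change, the electronic energy at B3LYP-D3(BJ)/def2-SVP in the gas phase lies 16.9 kcal/mol above the minimum at the reactant end of the path; S4-C8 measures 2.18 Å (bond order 0.81). Where does the transition state lie? 71% of the stretch of the path in which the bonds change lies before the transition state. The blind forecast that the transition state would be late holds: at the transition state the breaking bond stands at 75% of its change in bond order; under 40% counts as early and over 60% as late, so it is late; the per cent of the stretch measures something else, the place on the way.

Back to S4-C8, then: 76% of the way along the stretch of the path in which the bonds change, the electronic energy at B3LYP-D3(BJ)/def2-SVP in the gas phase lies 26.5 kcal/mol above the minimum at the reactant end of the path; S4-C8 measures 2.66 Å (bond order 0.26). The path goes on beyond the point at 76% of that stretch: the energy there is still 5.0 kcal/mol above the minimum at the product end of the path. For the whole step the calculation finds a 21.5 kcal/mol reaction energy at B3LYP-D3(BJ)/def2-SVP in the gas phase, in electronic energy, between the minima at the two ends of the path.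

And the shape of the path? The blind forecast that the path would run in one stage holds: the path runs in one stage.

How high is the climb? The calculation gives a barrier of 33.5 kcal/mol at ωB97M-V/def2-TZVP//B3LYP-D3(BJ)/def2-SVP in the gas phase, in electronic energy, above the minimum at the reactant end of the path. Beside it stands a barrier of 26.6 kcal/mol at B3LYP-D3(BJ)/def2-SVP in the gas phase, in electronic energy, above the minimum at the reactant end of the path. The blind forecast of 27.0 kcal/mol for the barrier in electronic energy above the minimum at the reactant end of the path at B3LYP-D3(BJ)/def2-SVP in the gas phase turned out 0.4 kcal/mol too high, which counts as a hit.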